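The forecaster could see the structures, the bonds that change, the level and the medium. It could see no number of the calculation.

The reaction as drawn runs `Fc1ccc([B:4](c2ccc(F)cc2)[CH2:6][C:5]#[N:7])cc1>>Fc1ccc([B:4](c2ccc(F)cc2)[N:7]=[C:5]=[CH2:6])cc1`. The step drawn here, read from left to right, is a 1,3 shift of boron from carbon to nitrogen in alpha-boryl nitriles.

On the left B4 carries two para-fluorophenyl rings and the methylene carbon C6, and C6 is joined to the cyano carbon C5, which ends in N7. On the right B4 is bound to N7, and the chain runs on through C5 to a terminal methylene carbon, C6. So B4-C6 breaks and B4-N7 forms. C5-N7 is drawn triple on the left and double on the right, and C6-C5 single on the left and double on the right.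

What should the climb cost? The forecaster pictured a concerted shift with boron moving as an electrophile across the pi system of the cyano group. It reasoned that the empty p orbital on boron would accept electron density from that pi system as B4-C6 loosened. The aryl groups on boron should leave it fairly electrophilic, and that should help the step. The forecaster expected the main cost to come from the cyano group itself. The angle at C5 would have to bend before boron could reach N7, and the strong triple bond would be lost. The forecaster concluded that the bending and the lost triple bond would fix the height of the barrier.

What should the saddle point look like? The forecaster reasoned that a stronger bond to nitrogen would pay for the lost bond to carbon and the lost nitrile. It judged the two ends of the step to be close in energy. The transition state should then be balanced. B4-C6 should be stretched beyond a normal bond without being broken, and B4-N7 should be partly formed. The forecaster concluded that the transition state would be central.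

How high does the barrier come out? The setting, unless another is named: electronic energy, ωB97M-V/def2-TZVP//B3LYP-D3(BJ)/def2-SVP, the gas phase, with a barrier measured from the reactant at its lowest located minimum. The saddle point on this path has a single imaginary frequency of 290i cm-1, and the path has a single stage. One set of structures, the saddle point and the minima on both sides as optimised at B3LYP-D3(BJ)/def2-SVP, gives a barrier in electronic energy above the reactant at its lowest located minimum in the gas phase of 29.4 kcal/mol at B3LYP-D3(BJ)/def2-SVP, 31.4 kcal/mol at B3LYP/6-31G(d), 25.6 kcal/mol at PBE0-D3(BJ)/def2-SVP, 28.6 kcal/mol at ωB97X-D/def2-SVP and 28.1 kcal/mol at ωB97M-V/def2-TZVP. The blind forecast of 27.0 kcal/mol for the barrier in electronic energy above the reactant at its lowest located minimum at ωB97M-V/def2-TZVP//B3LYP-D3(BJ)/def2-SVP in the gas phase came out 1.1 kcal/mol too low, which counts as a hit.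

What does a surrounding continuum do to that climb? The barrier, counted from the reactant at its lowest located minimum, rises by 2.1 kcal/mol on the way from the gas phase into a conductor-like polarizable continuum model of acetonitrile, at B3LYP-D3(BJ)/def2-SVP, in electronic energy. Next to it stands a second medium: the barrier, counted from the reactant at its lowest located minimum, rises by 1.2 kcal/mol on the way from the gas phase into a conductor-like polarizable continuum model of toluene, at B3LYP-D3(BJ)/def2-SVP, in electronic energy.

Where do the atoms stand at the saddle point? The bond to carbon opens with B4-C6 at 1.61 Å at the reactant end of the path. The optimised saddle point has B4-C6 at 2.03 Å at the transition state. The forecast of 2.05 Å for B4-C6 came out 0.02 Å too long, which counts as a hit. On the nitrogen side the calculation places B4-N7 at 1.72 Å. The forecast of 1.85 Å for B4-N7 came out 0.13 Å too long, which counts as a hit. The finished bond closes the path with B4-N7 at 1.41 Å at the product end of the path.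

As to the electrons, the bond orders are of Wiberg's kind, in the IAO basis and the charges are IAO charges, at B3LYP-D3(BJ)/def2-SVP. The carbon that boron leaves shows C6 with a charge of -0.41 e at the reactant end of the path and then C6 with a charge of -0.35 e at the transition state. Boron itself shows B4 with a charge of 0.27 e at the reactant end of the path and then B4 with a charge of 0.28 e at the transition state. The nitrogen shows N7 with a charge of -0.25 e at the reactant end of the path and then N7 with a charge of -0.25 e at the transition state.

How far have the bonds come? The two bonds to boron show a B4-N7 bond order of 0.58 and a B4-C6 bond order of 0.46. Along the chain from C6 to N7 stand a C6-C5 bond order of 1.37 and a C5-N7 bond order of 2.21. The motion over the saddle divides as well: B4-C6 makes up 77% of the stretching of the two forming and breaking bonds in the imaginary mode, and B4-N7 makes up 23% of the stretching of the two forming and breaking bonds in the imaginary mode. B4-N7 stands at 47% of its change in bond order at the transition state, and B4-C6 stands at 57% of its change in bond order. The two forming and breaking bonds have made 52% of their change in bond order on average, alongside a synchronicity of 0.90 at the transition state. The blind forecast that the transition state would be central holds: this is a central transition state.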